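`C[C@@H:6]1[CH2:4][C:7](=O)[O:5]1>>C[CH:6]=[CH2:4].O=[C:7]=[O:5]`

`O=[C:7]1[CH2:4][C@H:6](c2ccncc2)[O:5]1>>O=[C:7]=[O:5].c1cc([CH:6]=[CH2:4])ccn1`

The two reactions shown share their class: either one, taken from left to right as drawn, is a loss of carbon dioxide from a beta-lactone ([2+2] cycloreversion to an alkene).

Common to both reactions: the left-hand side is one molecule, a beta-lactone, whose four-membered ring runs from C4 to C7 to O5 to C6 and back to C4. C4 is a methylene carbon and C7 the carbonyl carbon. The right-hand side is two molecules in each case: an alkene that holds C4 and C6, and carbon dioxide that holds C7, O5 and the carbonyl oxygen. Two bonds break, C4-C7 and C6-O5. Of the two ring bonds left, C4-C6 rises to a double bond and O5-C7 rises to a double bond. What differs is the group on C6, one of the atoms whose bonds change. The methyl member has a methyl group there. The 4-pyridyl member has a six-membered ring with one nitrogen, bonded to C6 through the ring carbon opposite that nitrogen. On the right-hand side the group stays on C6, now an alkene carbon, directly bonded to the double bond C4-C6.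

Either member's reaction energy is a difference between the separate, relaxed molecules of the two sides: right-hand side less left-hand side; the reaction energies compared come from the single level B3LYP-D3(BJ)/def2-SVP, for the gas phase; the same structures, optimised at B3LYP-D3(BJ)/def2-SVP, are used for both kinds of energy, and the harmonic frequencies come from that level; reaction energies are ranked with their signs, the more negative being the lower, and not ranked at 1.0 kcal/mol or less apart; the conditions behind a free energy are an ideal gas at 1 atm for each molecule, and 298.15 K; both reactions split one molecule into two; the entropy gained with the new free motion enters only the free energy, with a minus sign.

In electronic energy the reaction energy of the methyl member is -7.6 kcal/mol and that of the 4-pyridyl member -11.8 kcal/mol; the difference comes to 4.2 kcal/mol, and the lower value belongs to the 4-pyridyl member.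

In free energy, -21.4 kcal/mol is computed as the reaction energy of the methyl member, -25.2 kcal/mol as that of the 4-pyridyl member; the two differ by 3.8 kcal/mol, with the 4-pyridyl member the lower.

The difference, the 4-pyridyl member's reaction energy less the methyl member's, is what a formal exchange would cost or give: the 4-pyridyl member's reaction forwards together with the methyl member's backwards.

The step from electronic energy to free energy changes the reaction energy of the methyl member by -13.8 kcal/mol and that of the 4-pyridyl member by -13.4 kcal/mol; the difference reads -4.2 kcal/mol in electronic energy and -3.8 kcal/mol in free energy and so changes by 0.4 kcal/mol.

For 196 pairs from 106 reactions of the class, a reaction energy shifts by 13.7 kcal/mol in the median, a difference by 0.4 kcal/mol (sizes only); eight in ten differences change by 0.7 kcal/mol at most; for the 140 pairs that can be ranked in electronic energy, the ranking in free energy is the same in 133, reversed in none and too close to call in 7; this pair is part of that count.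

Given a further pair from this class, estimate the difference in free energy by the one in electronic energy; eight times out of ten the two lie within 0.7 kcal/mol; in 133 of the 140 ranked pairs the lower member stays the same; for a single reaction energy the median shift is 13.7 kcal/mol, two times the difference's 0.4 kcal/mol or more; what is measured is the change of the kind of energy, not the error of the harmonic treatment.

Held against that rule, this pair's difference changes by 0.4 kcal/mol, within the rule's 0.7 kcal/mol; the 4-pyridyl member stays the lower member, in electronic energy and in free energy.

How often such an estimate holds was counted on some computed cases of the class; for further cases it may hold less often.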